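In `C[S:9][O:6][C@@H:3](c1ccccc1F)[C:4]#[CH:8]>>C[S@:9]([CH:8]=[C:4]=[CH:3]c1ccccc1F)=[O:6]`, C3 bears an ortho-fluorophenyl ring and a hydrogen, S9 bears a methyl group, and C8 is the terminal carbon of the alkyne, with one hydrogen, joined to C3 through C4. As drawn, from left to right, this step is a [2,3]-sigmatropic rearrangement of a propargylic sulfenate to an allenyl sulfoxide. The left side is a single molecule, the sulfenate `[CH:8]#[C:4][C@@H:3]([O:6][S:9]C)c1ccccc1F`, whose oxygen O6 bridges C3 and S9. The right side is likewise a single molecule, the sulfoxide `C[S@@:9](=[O:6])[CH:8]=[C:4]=[CH:3]c1ccccc1F`, an isomer of the reactant, with an allene chain of C3, C4 and C8. On the product side C8-S9 is the new bond, which places the sulfur on the former alkyne terminus. C3-O6 breaks, which detaches the oxygen from the carbon that holds the aryl ring. C4-C3 rises to a double bond, O6-S9 rises to a double bond, and C8-C4, drawn as a triple bond on the left, is drawn as a double bond on the right. At the transition state the reacting atoms C3, C4, C8, S9 and O6 form a ring of five atoms. C3 is the stereocentre marked in the reactant as drawn, and S9 is the stereocentre marked in the product. Both structures are drawn free of formal charges. In this class one molecule becomes another; a single level serves throughout, B3LYP-D3(BJ)/def2-SVP in the gas phase, for geometries and harmonic frequencies too; the two reaction energies told here are taken between the reactant and the product, each at its lowest located minimum, as the product side's energy less the reactant side's. The correction of this step is -0.2 kcal/mol: its reaction energy is -0.4 kcal/mol in electronic energy and -0.6 kcal/mol with zero-point energy. Every vibration keeps some energy even at absolute zero, its zero-point energy, and the correction is the change of that energy; as many molecules leave as entered, and what changes is how stiff the vibrations are. Whatever the class, over 17,607 computed steps in which one molecule becomes another, the largest with 26 non-hydrogen atoms, the correction has a median of 0.0 kcal/mol, and four in five lie between -0.9 kcal/mol and +1.9 kcal/mol; a step of an unknown class can go by the rule by the count of molecules: its electronic reaction energy alone, with a margin of 1.9 kcal/mol. Narrowed to this class (138 counted steps) the median correction is -1.0 kcal/mol and four in five fall between -1.2 kcal/mol and -0.3 kcal/mol; this step's own correction lies over that range. The class's rule gives a further step's reaction energy with zero-point energy as its electronic reaction energy less 1.0 kcal/mol, and its margin is 0.7 kcal/mol, and at least four in five of the counted corrections lie that near the median; a margin here is on the correction alone, not on the reaction energy's own accuracy; 0.7 kcal/mol on a median correction of 1.0 kcal/mol: more than half: what the class adds for a further step is the direction of the correction more than a number. Here the rule by the count of molecules leaves -0.4 kcal/mol as it stands, and the calculation gives -0.6 kcal/mol: a gap of 0.2 kcal/mol, inside that rule's margin of 1.9 kcal/mol. With the class known, -0.4 kcal/mol less 1.0 kcal/mol comes to -1.4 kcal/mol, which leaves 0.8 kcal/mol to the computed -0.6 kcal/mol, outside the class's margin of 0.7 kcal/mol; on this step the rule by the count of molecules is the closer of the two.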